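Student: In `CC(C)/[CH:1]=[S+:5]/[O-:4].CCC[CH:7]=[CH2:3]>>CCC[C@@H:7]1[C@@H:1](C(C)C)[S:5][O:4][CH2:3]1`, which bonds have to be made and broken, and what should I keep in mind about the barrier?

Tutor: C1-C7 and O4-C3 have to be made, and no drawn bond breaks outright: C1-S5 drops to a single bond, and C7-C3 drops to a single bond. The step drawn here, read from left to right, is a 1,3-dipolar cycloaddition of a sulfine (a thiocarbonyl oxide) to an alkene. This sulfine has two forms, and this step starts from the one with the larger group on carbon across from the oxygen; its barrier and reaction energy count from that form alone.

The sulfine is `CC(C)/[CH:1]=[S+:5]/[O-:4]`. Its C1 carries one hydrogen and the isopropyl group and is double-bonded to S5; S5 holds the formal positive charge and its neighbour O4 the formal negative one. The alkene is `[CH2:3]=[CH:7]CCC`, with C3 as its methylene end and C7 bearing one hydrogen and the propyl group. C1 meets the propyl-bearing C7, and O4 meets the methylene end C3. The product `CCC[C@H:7]1[CH2:3][O:4][S:5][C@@H:1]1C(C)C` is a ring of five atoms, running C1, S5, O4, C3, C7, with no formal charge on S5 or O4. In that ring, C1 and C7 are neighbouring stereocentres, each with one hydrogen.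

All barriers rest on electronic energies from B3LYP-D3(BJ)/def2-SVP; the zero of every barrier is the separated molecules; a solvent model enters by single points alone, on the geometries optimised in the gas phase. This step's barrier is 11.0 kcal/mol in the gas phase and 12.7 kcal/mol in a conductor-like polarizable continuum model of acetonitrile: a change of +1.7 kcal/mol. Among the steps counted for the class, 492 in all, the median of the shifts is +2.5 kcal/mol, and +1.2 kcal/mol to +3.6 kcal/mol is the span of eight in ten; this step is one of the counted; it lies within that span. With a further step of the class in view, its barrier in the gas phase plus 2.5 kcal/mol stands for the one in the conductor-like model of acetonitrile; the margin that goes with the estimate is 1.3 kcal/mol (so far does the span reach from its median); no error of a continuum model is in that margin, only the spread of the shift; the margin of this class is larger than half of its median shift (1.3 kcal/mol against 2.5 kcal/mol): in eight of ten counted steps the barrier shifts the same way, by +1.2 kcal/mol at one end and +3.6 kcal/mol at the other. For the step at hand, 11.0 kcal/mol plus 2.5 kcal/mol gives 13.5 kcal/mol, and the calculation in the conductor-like model of acetonitrile has 12.7 kcal/mol; the two lie 0.8 kcal/mol apart, inside the margin; had nothing been added, 1.7 kcal/mol would lie between the two. Oxidised sulfur needs a larger basis than def2-SVP. B3LYP-D3(BJ)/def2-SVP puts this step's gas-phase barrier too low: on the same geometries ωB97M-V/def2-TZVP gives 21.8 kcal/mol.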